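The reaction as drawn is `C1Oc2c(n(ncc2N(CC1)C(=O)[CH2:8][NH:1]CCOc1ccccc1)C)=O.O=C1c2c(C(=O)[N:3]1[O:9])cccc2>>n1(ncc2N(CCCOc2c1=O)C(=O)[CH:8][NH:1]CCOc1ccccc1)C.O=C1c2ccccc2C([N:3]1[OH:9])=O`. On the left, C8 of the substrate is bonded to N1, to H8, to a second hydrogen and to a carbonyl carbon. In the phthalimide oxyl, O9 is bonded to N3 and is the radical centre. On the right, the former H8 is bonded to O9, and C8 is a radical carbon with a single hydrogen. The C8-H8 bond breaks and the H8-O9 bond forms.

As drawn, the step is a hydrogen atom transfer to the phthalimide N-oxyl radical.

How high should the barrier be? The forecaster had the drawings, the changing bonds, the method and what was asked, and no number. The forecaster reasoned that an electrophilic oxygen radical would abstract H8 from a carbon flanked by an amine nitrogen and an amide carbonyl. It expected the nitrogen to donate into the half-filled orbital of the new radical, and it expected the carbonyl to accept from that orbital. The C8-H8 bond should then be weak, and probably weaker than the bond formed to oxygen in the hydroxy imide. A polar match between a hydridic carbon and an electron-poor oxyl should help too. Part of the stabilisation should appear only late, though, when the amine and amide align with the breaking bond. The forecaster argued that oxyl abstractions would keep a real intrinsic barrier. The forecaster concluded that the barrier would be neither near zero nor as high as for unactivated carbon-hydrogen bonds.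

What should the transition state look like? Because the step should release energy, the transition state should be somewhat early. The C8-H8 bond should be stretched only moderately from its usual length. The forming H8-O9 bond should remain the longer of the two.

Now the energies.

OrbMol v2 (a neural network potential) supplied the geometries and energies. The potential mimics ωB97M-V with def2-TZVPD. Electronic energies were corrected by a small network trained on like steps at the potential's target DFT level.

Barriers are counted from the complex of the two partners, as gas-phase electronic energy.

The step comes out with an energy of reaction of -11.8 kcal/mol between the two end minima, where the products remain together as one complex. For the climb to the transition state, the computation returns a 16.9 kcal/mol barrier. The blind guess of 9.0 kcal/mol for the barrier was 7.9 kcal/mol too low. The barrier starts from one conformer and arrangement of the partners, and a lower one is not ruled out.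

What happens around the transferring hydrogen? Among the bonds next to the reacting atoms, the optimised structures have C8-N1 measuring 1.45 Å at the path's reactant end, a C8-N1 distance of 1.39 Å at the saddle and a C8-N1 distance of 1.34 Å at the product end. Beside these stand an N3-O9 distance of 1.25 Å at the reactant end of the path, an N3-O9 distance of 1.31 Å at the saddle point and an N3-O9 distance of 1.36 Å in the path's last minimum.

How long is the breaking bond at the saddle point? The reactant has C8-H8 of length 1.10 Å at the start of the path, and the transition state has C8-H8 at 1.24 Å in the transition structure. The guess of 1.25 Å for C8-H8 proved 0.01 Å too long.

And the bond that forms? The product has H8-O9 measuring 0.99 Å at the product end of the path, and the transition state has H8-O9 of length 1.37 Å at the transition state. The forecast of 1.31 Å for H8-O9 proved 0.06 Å too short. Zero-point energy is left out of the electronic energies, while a hydrogen moves in this step. Not drawn is a hydrogen bond at the end, from the former H8 to a carbonyl oxygen (two bonds from C8).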